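Groups at the reacting atoms in `CCC[C:2]#[N+:3][CH-:8]/[C:5](C(F)(F)F)=[N:1]/C>>CCC[c:2]1[n:3][cH:8][c:5](C(F)(F)F)[n:1]1C`: a propyl group on C2, a methyl group on N1, a trifluoromethyl group on C5, and one hydrogen on C8.

The step drawn here, read from left to right, is a ring closure of a C-imidoyl nitrile ylide to an imidazole.

The reactant `CCC[C:2]#[N+:3][CH-:8]/[C:5](=[N:1]/C)C(F)(F)F` is an open chain of five reacting atoms, with C2 at one end and N1 at the other. C2 has a triple bond to N3, and N3 carries the formal positive charge. N3 is also joined to C8, which carries the formal negative charge. C8 is joined to C5, and C5 has a double bond to N1.

One bond forms: C2-N1, joining the two ends of the chain. C2-N3 is drawn as a triple bond in the reactant and, with the ring bonds written as alternating single and double bonds, as a double bond in the product. C5-N1 drops to a single bond. C8-C5 rises to a double bond.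

What is new in the product `CCC[c:2]1[n:3][cH:8][c:5](C(F)(F)F)[n:1]1C` is the five-membered ring, and it is drawn with no formal charges. N1 now bears its methyl group and two ring carbons, C2 and C5. C2 bears its propyl group between N1 and N3.

The two barriers told here count from the reactant at its lowest located minimum; in this class one molecule passes through the saddle point; all at B3LYP-D3(BJ)/def2-SVP, geometries and harmonic frequencies too, as an ideal gas at 298.15 K and 1 atm. Three terms lead from the electronic barrier to the free energy of activation: zero-point energy, thermal enthalpy, and minus the temperature times the entropy, each as a change. On this step a correction of -0.3 kcal/mol links the electronic barrier, 2.2 kcal/mol, to the barrier in free energy, 1.9 kcal/mol. Among 77 steps of this class the correction runs from +0.1 kcal/mol to +1.2 kcal/mol in four cases of five, with +0.6 kcal/mol as its median; the step told here lies under that range. On a further step of the class add 0.6 kcal/mol to the electronic barrier and keep a margin of 0.6 kcal/mol: that held in at least four of five counted steps. Checked on this step itself: 2.8 kcal/mol from the rule, 1.9 kcal/mol from the calculation, a distance of 0.9 kcal/mol, outside the margin.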